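Two bonds have to form in `C[c:11]1[n:8][cH:4][cH:3][n:10][n:1]1.C[C:2](C)=[CH2:6]>>C[C@:11]12[N:8]=[CH:4][C@H:3]([N:10]=[N:1]1)[CH2:6][C:2]2(C)C`: C11-C2 and C3-C6. Nothing breaks outright as drawn, and everything else is a reshuffle of bond orders. C2-C6 drops to a single bond. The left-hand molecule is a six-membered ring. Its atoms run C11, N8, C4, C3, N10, N1, and the methyl group stands on C11. In that ring C11-N1, C11-N8, N10-C3 and C4-C3 each drop to a single bond, while N1-N10 and N8-C4 each rise to a double bond. C2 carries two methyl groups, so the new C11-C2 bond links two carbons with no hydrogen on them. C3 and C6 both hold on to their hydrogens. C11 and C3 end up as the two bridgeheads of a bicycle with three two-atom bridges: N1-N10, N8-C4 and C2-C6.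

What does it cost to reach the saddle point of this step? How far does that number move when the same structures go through other functionals? And what does a solvent continuum do to it?

As drawn, from left to right, this step is a Diels-Alder reaction of an azine with an alkene.

This one saddle point carries several barrier numbers, so each number needs its conditions written beside it. Convention for these notes: barriers are counted from the separated molecules; unless something else is named they are given in electronic energy, in the gas phase, at ωB97M-V/def2-TZVP//B3LYP-D3(BJ)/def2-SVP. The climb to the saddle point comes out in the calculation as a barrier of 23.1 kcal/mol in electronic energy above the separated molecules at ωB97M-V/def2-TZVP//B3LYP-D3(BJ)/def2-SVP in the gas phase.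

Now the functionals, side by side. For this saddle point, keeping the structures of the saddle point and of the minima on both sides as B3LYP-D3(BJ)/def2-SVP gave them, the barrier in electronic energy above the separated molecules in the gas phase is 18.7 kcal/mol at B3LYP-D3(BJ)/def2-SVP, 18.6 kcal/mol at M06-2X/6-31G(d), 15.3 kcal/mol at PBE0-D3(BJ)/def2-SVP, 22.4 kcal/mol at ωB97X-D/6-311+G(d,p) and 23.1 kcal/mol at ωB97M-V/def2-TZVP.

Next, each shift on its own line, since I will want these separately later. Taking them one at a time, in electronic energy in the gas phase, the change from B3LYP-D3(BJ)/def2-SVP to M06-2X/6-31G(d)//B3LYP-D3(BJ)/def2-SVP moves the barrier, counted from the separated molecules, by 0.0 kcal/mol, which counts as about the same. Then, in electronic energy in the gas phase, the change from B3LYP-D3(BJ)/def2-SVP to PBE0-D3(BJ)/def2-SVP//B3LYP-D3(BJ)/def2-SVP lowers the barrier, counted from the separated molecules, by 3.3 kcal/mol. Then again, in electronic energy in the gas phase, the change from B3LYP-D3(BJ)/def2-SVP to ωB97X-D/6-311+G(d,p)//B3LYP-D3(BJ)/def2-SVP raises the barrier, counted from the separated molecules, by 3.7 kcal/mol.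

Solvent comes last, with two continuum models for each of two solvents. For the polar-named pair of entries in my notes, going from the gas phase to a conductor-like polarizable continuum model of acetonitrile at B3LYP-D3(BJ)/def2-SVP, in electronic energy, moves the barrier, counted from the separated molecules, by 0.1 kcal/mol, which counts as about the same, and going from the gas phase to the SMD (solvation model based on density) continuum model of acetonitrile at B3LYP-D3(BJ)/def2-SVP, in electronic energy, moves the barrier, counted from the separated molecules, by 0.6 kcal/mol, which counts as about the same. For the second solvent, going from the gas phase to a conductor-like polarizable continuum model of toluene at B3LYP-D3(BJ)/def2-SVP, in electronic energy, moves the barrier, counted from the separated molecules, by 0.0 kcal/mol, which counts as about the same, and going from the gas phase to the SMD (solvation model based on density) continuum model of toluene at B3LYP-D3(BJ)/def2-SVP, in electronic energy, raises the barrier, counted from the separated molecules, by 1.5 kcal/mol.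

Past the saddle point the path ends in the bicycle `CC1(C)C[C@@H]2C=N[C@@]1(C)N=N2`. The calculation assigns the step a -5.2 kcal/mol reaction energy in electronic energy between the minima at the two ends of the path at B3LYP-D3(BJ)/def2-SVP in the gas phase. Beside it I write down a -11.2 kcal/mol reaction energy in electronic energy between the minima at the two ends of the path at ωB97M-V/def2-TZVP//B3LYP-D3(BJ)/def2-SVP in the gas phase.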